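The bonds to be made and broken, read from `C/[N:9]=[CH:4]/[CH:8](N)[O:3]O>>C[N:9]1[CH:4]([O:3]O)[CH:8]1N`, are C8-N9 and C4-O3 on the one side and C8-O3 on the other. The steps classed with this one are steps that start from one molecule, taken from a public data set and computed anew; they share one pattern of bonds with it: a carbon-nitrogen bond forms, a carbon-oxygen bond forms, a carbon-oxygen bond breaks and a carbon-nitrogen double bond becomes a single bond. In the steps of one class the same bonds change and the same ones share an atom; the members have at most 9 non-hydrogen atoms. The reactant is an open-chain imine, and neither it nor the product carries a formal charge. Its double bond joins N9 to C4. N9 bears a methyl group, while C4 bears one hydrogen and is bonded to C8. C8 is a saturated carbon with three further substituents: one hydrogen, an amino group and a hydroperoxy group, which is attached through O3 and has its hydrogen on the second oxygen. Reactant and product are isomers. The hydroperoxy group shifts from C8 to the neighbouring C4, and N9 takes up the position on C8 that O3 gives up. C4-N9 drops to a single bond. At the saddle point the reacting atoms form a ring of four atoms. The product is an aziridine: new in it is a three-membered ring of N9, C4 and C8, with the methyl group on N9, hydrogen and the hydroperoxy group on C4, and hydrogen and the amino group on C8. Geometries from B3LYP-D3(BJ)/def2-SVP; on them electronic energies in the gas phase, barriers from the minimum at the reactant end of the path. This step's barrier reads 55.3 kcal/mol at M06-2X/def2-TZVP and 52.8 kcal/mol at ωB97M-V/def2-TZVP, a move by -2.5 kcal/mol. Over 74 steps of the class, computed alike, that change has a median of -2.6 kcal/mol; its middle eight tenths run from -3.7 kcal/mol to -1.8 kcal/mol: this step lies inside that span. What carries over to a next step computed alike is the barrier at M06-2X/def2-TZVP plus the class's median, with an allowance of 1.1 kcal/mol, as an estimate of the barrier at ωB97M-V/def2-TZVP: eight of ten or more of the counted steps lay inside. Left as it stands, this step's 55.3 kcal/mol at M06-2X/def2-TZVP lies 2.5 kcal/mol from its barrier at ωB97M-V/def2-TZVP; the class's median added gives a sum of 52.7 kcal/mol, 0.1 kcal/mol away: within the allowance. This step is one of the 74 steps counted.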